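Start with what hangs on the reacting atoms. In `C/[N:6]=[N+:5](/C)[O-:7]`, N6 carries a methyl group and is double-bonded to N5, which carries a second methyl group and the oxide oxygen O7. In `[CH2:1]=[CH:3]OC`, C3 carries the methoxy group and C1 is a methylene end. N6 has to bond to C3 and O7 has to bond to C1, and a five-membered ring closes in `CO[C@@H:3]1[CH2:1][O:7][N:5](C)[N:6]1C`. N6-N5 drops to a single bond. C3-C1 drops to a single bond as well.

What would a chemist guess from these drawings? The forecaster reasoned that azoxy groups are weak dipoles. It reasoned that breaking up the delocalization between the positive nitrogen and the oxide should cost real energy. It expected a barrier noticeably above those of more reactive dipoles. The forecaster reasoned that the nitrogen-nitrogen and nitrogen-oxygen single bonds of the product ring are weak and that the ring gives up the stabilization of the azoxy unit. It expected a downhill reaction with a mild net gain.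

A word on bookkeeping: energies are given in electronic energy at ωB97M-V/def2-TZVP//B3LYP-D3(BJ)/def2-SVP in the gas phase, unless something else is named, and a barrier is counted from the separated molecules. The path computed for this step runs through the exo saddle point, though the endo one is lower in energy. For this step the calculation arrives at a barrier in electronic energy above the separated molecules at ωB97M-V/def2-TZVP//B3LYP-D3(BJ)/def2-SVP in the gas phase that comes to 33.3 kcal/mol. The blind forecast of 27.0 kcal/mol for the barrier in electronic energy above the separated molecules at ωB97M-V/def2-TZVP//B3LYP-D3(BJ)/def2-SVP in the gas phase was 6.3 kcal/mol too low. For the overall change, the computed result is a -17.5 kcal/mol reaction energy in electronic energy between the separate, relaxed molecules of the two sides at ωB97M-V/def2-TZVP//B3LYP-D3(BJ)/def2-SVP in the gas phase. The blind forecast of -13.0 kcal/mol for the reaction energy in electronic energy between the separate, relaxed molecules of the two sides at ωB97M-V/def2-TZVP//B3LYP-D3(BJ)/def2-SVP in the gas phase was 4.5 kcal/mol too high.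

That barrier is plain electronic energy, and the same saddle point can be quoted in other kinds of energy. With zero-point energy included, the figure is a barrier in electronic energy with zero-point energy above the separated molecules at ωB97M-V/def2-TZVP//B3LYP-D3(BJ)/def2-SVP in the gas phase that comes to 34.3 kcal/mol. The enthalpy of activation is the heat taken up at constant pressure in going from the starting molecules to the transition state. Next comes a barrier in enthalpy above the separated molecules at ωB97M-V/def2-TZVP//B3LYP-D3(BJ)/def2-SVP in the gas phase that comes to 33.6 kcal/mol. For free energy, the calculation has a barrier in free energy (harmonic, 1 atm) above the separated molecules at ωB97M-V/def2-TZVP//B3LYP-D3(BJ)/def2-SVP in the gas phase that comes to 47.1 kcal/mol. Going from electronic energy to free energy (harmonic, 1 atm) at B3LYP-D3(BJ)/def2-SVP in the gas phase raises the barrier, counted from the separated molecules, by 13.8 kcal/mol. Treating the low modes after Grimme gives a barrier in free energy (low modes after Grimme, 1 atm) above the separated molecules at ωB97M-V/def2-TZVP//B3LYP-D3(BJ)/def2-SVP in the gas phase that comes to 47.3 kcal/mol. Moving the standard state brings a barrier in free energy (harmonic, 1 M) above the separated molecules at ωB97M-V/def2-TZVP//B3LYP-D3(BJ)/def2-SVP in the gas phase that comes to 45.2 kcal/mol and, with the Grimme low modes, a barrier in free energy (low modes after Grimme, 1 M) above the separated molecules at ωB97M-V/def2-TZVP//B3LYP-D3(BJ)/def2-SVP in the gas phase that comes to 45.4 kcal/mol.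

All of these start from the separated molecules. The count can also begin at a second place. From there the calculation has a barrier in electronic energy above the complex of the two partners at ωB97M-V/def2-TZVP//B3LYP-D3(BJ)/def2-SVP in the gas phase that comes to 35.6 kcal/mol. In free energy, the same start gives a barrier in free energy (harmonic, 1 atm) above the complex of the two partners at ωB97M-V/def2-TZVP//B3LYP-D3(BJ)/def2-SVP in the gas phase that comes to 39.2 kcal/mol. Counted from the complex of the two partners the barrier in electronic energy at B3LYP-D3(BJ)/def2-SVP in the gas phase is 4.8 kcal/mol higher than counted from the separated molecules. The depth of the complex is no sharp number here: in a double-zeta basis close partners borrow each other's basis functions, and that lowers both the complex and the transition state by a few kcal/mol against the separated molecules.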